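`Fc1ccccc1/[N:5]=[CH:4]/[O:2][c:8]1ccccc1>>Fc1ccccc1[N:5]([CH:4]=[O:2])[c:8]1ccccc1`

`c1cc[c:8]([O:2]/[CH:4]=[N:5]/C2OCCO2)cc1>>c1cc[c:8]([N:5](C2OCCO2)[CH:4]=[O:2])cc1`

Taken from left to right as drawn, each of the two reactions is a Chapman rearrangement.

The single change between the two structures is the group on N5: a 2-fluorophenyl ring in the 2-fluorophenyl member, a 1,3-dioxolan-2-yl ring in the 1,3-dioxolan-2-yl member. Each left-hand side is one molecule. In it, N5 is doubly bonded to C4, C4 carries one hydrogen and a single bond to O2, and O2 is bonded to C8, a carbon of an unsubstituted phenyl ring. Each right-hand side is also one molecule, an isomer of the left-hand side. There N5 carries three single bonds, to C4, to C8 and to the varied group, and C4 carries its hydrogen and a double bond to O2. In both reactions the C8-N5 bond forms and the C8-O2 bond breaks. The O2-C4 bond rises to a double bond, and the C4-N5 bond drops to a single bond. The varied group sits directly on N5, an atom whose bonds change, on the left-hand and the right-hand side alike. In the 2-fluorophenyl member N5 is bonded to a ring carbon, and the fluorine stands on the adjacent ring carbon. In the 1,3-dioxolan-2-yl member N5 is bonded to the ring carbon between the two oxygen atoms of the five-membered ring; these two oxygen atoms are separate from O2.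

One definition serves both members: right-hand side less left-hand side, taken between the reactant and the product, each at its lowest located minimum; which member has the lower, that is the more negative, reaction energy is said only for differences above 1.0 kcal/mol; what is compared throughout is the electronic reaction energy in the gas phase; the structures of reactants and products were optimised once, at B3LYP-D3(BJ)/def2-SVP, and both levels use them. At B3LYP-D3(BJ)/def2-SVP, -17.3 kcal/mol is computed as the reaction energy of the 2-fluorophenyl member, -20.9 kcal/mol as that of the 1,3-dioxolan-2-yl member; the two differ by 3.6 kcal/mol, with the 1,3-dioxolan-2-yl member the lower. At ωB97M-V/def2-TZVP the reaction energy of the 2-fluorophenyl member is -16.6 kcal/mol and that of the 1,3-dioxolan-2-yl member -20.2 kcal/mol, so that the 1,3-dioxolan-2-yl member lies 3.6 kcal/mol lower. The difference, the 1,3-dioxolan-2-yl member's reaction energy less the 2-fluorophenyl member's, is what a formal exchange would cost or give: the 1,3-dioxolan-2-yl member's reaction forwards together with the 2-fluorophenyl member's backwards. The 2-fluorophenyl member's reaction energy shifts by +0.7 kcal/mol between B3LYP-D3(BJ)/def2-SVP and ωB97M-V/def2-TZVP; the 1,3-dioxolan-2-yl member's shifts by +0.7 kcal/mol: the difference stays at -3.6 kcal/mol, the same to the tenth. From 132 reactions of this class 178 pairs were formed and counted: a reaction energy shifts by 1.3 kcal/mol in the median, a difference by 0.5 kcal/mol (sizes only); eight in ten differences change by 0.9 kcal/mol at most; ranking is possible at B3LYP-D3(BJ)/def2-SVP for 67 pairs: at ωB97M-V/def2-TZVP the ranking comes out the same in 48, opposite in none, too close to call in 19; the pairs counted for the class include this pair. If a further pair from the class is to be judged, take the difference at ωB97M-V/def2-TZVP to be its value at B3LYP-D3(BJ)/def2-SVP: within 0.9 kcal/mol of that value eight times out of ten; the ranking is kept in 48 of 67 ranked pairs; a difference changes by 0.5 kcal/mol in the median, a reaction energy on its own shifts by 1.3 kcal/mol: at least twice as much; what is measured is the change of level, not the error of either level. In this pair the difference is the same to the tenth at both settings, within the rule's 0.9 kcal/mol; and the 1,3-dioxolan-2-yl member keeps the lower reaction energy from B3LYP-D3(BJ)/def2-SVP to ωB97M-V/def2-TZVP.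

How often such an estimate holds was counted on some computed cases of the class; for further cases it may hold less often.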